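The forecaster thought at once of a thermal addition of one double bond across a triple bond, closing a small ring in a single step. It reasoned that two pi systems of this kind would lack an easy joint path. The saddle point was therefore expected to be reached only by twisting and by uneven bond formation, and the barrier was expected to be very high.

What do the drawn structures say? Partner A is `[CH2:4]=[C:7](C)C`, which bears C4 and C7, and partner B is `[N:6]#[C:2]O`, which bears C2 and N6. In the alkene, C7 carries the two methyl groups and C4 is the methylene end. In the other molecule, C2 carries the hydroxyl group and is triply bonded to N6. Two bonds form, C7-C2 and C4-N6, and the product `C[C:7]1(C)[CH2:4][N:6]=[C:2]1O` is a four-membered ring. C7-C4 drops to a single bond there, and C2-N6 drops to a double bond.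

Which of the new bonds would be the shorter at the saddle point? The forecaster reasoned that the two methyl groups should make C7 the carbon best able to carry positive charge, so that C4 would be the end of the alkene with electrons to give. It thought that C4 would nevertheless have to meet the nitrogen, and that the carbon of the triple bond would have to meet the fully substituted C7. The forecaster argued that the hydroxyl group would feed electrons into the triple bond and should weaken the pull of C2. Neither pairing was expected to suit the charges, so the forecaster assumed only a moderate unevenness between the two bonds. It reasoned that the substituents around C7 should leave C7-C2 the longer and less developed bond, and that C4-N6 would be the shorter one.

Where on the path would the saddle point lie? The forecaster pictured both new bonds still stretched beyond their final lengths and the pi bonds only partly used up, and it concluded that the transition state would be central.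

Now to the geometry. In the optimised saddle point the reacting atoms form a ring of four atoms, and it has a C7-C2 distance of 1.71 Å at the transition state. The forecast of 2.28 Å for C7-C2 is 0.57 Å longer than the calculated value. At the end of the path this bond arrives at a C7-C2 distance of 1.52 Å at the product end of the path.

The other closing contact is that of the methylene carbon with nitrogen. The same structure shows a C4-N6 distance of 2.23 Å at the transition state. For this second length, the forecast of 2.05 Å for C4-N6 is 0.18 Å shorter than the calculated value.

How far have the bonds come? A word on terms: by bond order is meant the Wiberg bond order in the IAO basis, by charge the IAO charge, at B3LYP-D3(BJ)/def2-SVP. By that count, C7-C2 has covered 63% of the way to its product bond order at the transition state, and C4-N6 has covered 22% of the way to its product bond order. The forecast that C7-C2 would be the longer and less developed bond does not hold: it is shorter and further along than C4-N6. The two pi bonds are touched as well: the calculation finds a C7-C4 bond order of 1.13 and a C2-N6 bond order of 1.79. On average the two forming bonds stand at 42% of their change in bond order. On the place of the saddle point along the path, the blind forecast that the transition state would be central holds: the transition state is central.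

Does charge move between the molecules? Partner A has given up 0.29 e of charge at the transition state, and partner B has taken up 0.29 e of charge at the transition state.

How high is the climb? As a convention, what follows is electronic energy at M06-2X/def2-TZVP on geometries from B3LYP-D3(BJ)/def2-SVP in the gas phase wherever nothing else is named, with each barrier counted from the separated molecules. The ring closure comes with a barrier of 52.2 kcal/mol in electronic energy above the separated molecules at M06-2X/def2-TZVP//B3LYP-D3(BJ)/def2-SVP in the gas phase. Set against this number, the blind forecast of 45.0 kcal/mol for the barrier in electronic energy above the separated molecules at M06-2X/def2-TZVP//B3LYP-D3(BJ)/def2-SVP in the gas phase lies 7.2 kcal/mol under the calculated value.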